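`O=[N+]([O-])c1ccc([C:1]([CH:7]=[CH2:8])=[N+:3]=[N-:2])cc1`

C1 is the busy carbon: it carries a benzene ring with a nitro group para to it, the vinyl group through C7, and the diazo group through N3. C7 bears one hydrogen, C8 is the terminal methylene of the vinyl group, and N2 is the terminal nitrogen of the diazo group, drawn with the negative charge, while N3 has the positive one. The step as drawn: `O=[N+]([O-])c1ccc([C:1]([CH:7]=[CH2:8])=[N+:3]=[N-:2])cc1>>O=[N+]([O-])c1ccc([C:1]2=[CH:7][CH2:8][N:2]=[N:3]2)cc1`.

Reading across the arrow, the two chain ends meet and C8-N2 is the new bond. C7-C1 rises to a double bond, and C8-C7 and C1-N3 each drop to a single bond. N3-N2 is drawn double on both sides. The product has C1, C7, C8, N2 and N3 in a five-membered ring, and that ring is drawn with no formal charges, the aryl ring still on C1. The step drawn here, read from left to right, is a 1,5-electrocyclisation of a vinyldiazo compound to a 3H-pyrazole.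

The saddle point and the minima on both sides were optimised at B3LYP-D3(BJ)/def2-SVP, and every other level here is a single point on those geometries. How high is the saddle point above the reactant? How far apart do the barriers of the five levels lie? What does the product's energy come to at each level?

Barriers are counted from the reactant at its lowest located minimum; unless something else is named they are given in electronic energy, in the gas phase, at B3LYP-D3(BJ)/def2-SVP. To start, the step has a barrier of 24.2 kcal/mol in electronic energy above the reactant at its lowest located minimum at B3LYP-D3(BJ)/def2-SVP in the gas phase. Now the single points, one functional after another and, within a functional, one basis set after another. The first of them brings a barrier of 26.0 kcal/mol in electronic energy above the reactant at its lowest located minimum at M06-2X/6-31G(d)//B3LYP-D3(BJ)/def2-SVP in the gas phase. Keeping that functional and changing the basis set gives a barrier of 28.1 kcal/mol in electronic energy above the reactant at its lowest located minimum at M06-2X/def2-TZVP//B3LYP-D3(BJ)/def2-SVP in the gas phase. Two further functionals remain. One of them brings a barrier of 23.8 kcal/mol in electronic energy above the reactant at its lowest located minimum at PBE0-D3(BJ)/def2-TZVP//B3LYP-D3(BJ)/def2-SVP in the gas phase. The last entry for the saddle point is a barrier of 26.5 kcal/mol in electronic energy above the reactant at its lowest located minimum at ωB97X-D/def2-TZVP//B3LYP-D3(BJ)/def2-SVP in the gas phase.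

Now the product against the reactant, in the same order of levels. The step comes with a -7.5 kcal/mol reaction energy in electronic energy between the separate, relaxed molecules of the two sides at B3LYP-D3(BJ)/def2-SVP in the gas phase. Next in line stands a -14.6 kcal/mol reaction energy in electronic energy between the separate, relaxed molecules of the two sides at M06-2X/6-31G(d)//B3LYP-D3(BJ)/def2-SVP in the gas phase. The other basis set brings a -10.8 kcal/mol reaction energy in electronic energy between the separate, relaxed molecules of the two sides at M06-2X/def2-TZVP//B3LYP-D3(BJ)/def2-SVP in the gas phase. Then comes a -12.6 kcal/mol reaction energy in electronic energy between the separate, relaxed molecules of the two sides at PBE0-D3(BJ)/def2-TZVP//B3LYP-D3(BJ)/def2-SVP in the gas phase. The list closes with a -12.4 kcal/mol reaction energy in electronic energy between the separate, relaxed molecules of the two sides at ωB97X-D/def2-TZVP//B3LYP-D3(BJ)/def2-SVP in the gas phase.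

Last, the barrier shifts against the geometry's own level, taken in the same order. Beginning with the first single point, in electronic energy in the gas phase, the change from B3LYP-D3(BJ)/def2-SVP to M06-2X/6-31G(d)//B3LYP-D3(BJ)/def2-SVP raises the barrier, counted from the reactant at its lowest located minimum, by 1.8 kcal/mol. With the second basis set, in electronic energy in the gas phase, the change from B3LYP-D3(BJ)/def2-SVP to M06-2X/def2-TZVP//B3LYP-D3(BJ)/def2-SVP raises the barrier, counted from the reactant at its lowest located minimum, by 3.9 kcal/mol. For the third single point, in electronic energy in the gas phase, the change from B3LYP-D3(BJ)/def2-SVP to PBE0-D3(BJ)/def2-TZVP//B3LYP-D3(BJ)/def2-SVP moves the barrier, counted from the reactant at its lowest located minimum, by 0.5 kcal/mol, which counts as about the same. And for the fourth, in electronic energy in the gas phase, the change from B3LYP-D3(BJ)/def2-SVP to ωB97X-D/def2-TZVP//B3LYP-D3(BJ)/def2-SVP raises the barrier, counted from the reactant at its lowest located minimum, by 2.3 kcal/mol.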